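Start with what sits on the reacting atoms, as you can read it off the drawing: `CC(C)[N:6]([CH:1]=[O:2])[Si:4](C)(C)C>>CC(C)/[N:6]=[CH:1]/[O:2][Si:4](C)(C)C`. On the left stands one neutral molecule, a formamide. What does N6 carry? Three groups: an isopropyl group, a trimethylsilyl group attached through Si4, and a formyl group attached through C1. And the formyl group itself? C1 bears one hydrogen and a double bond to O2, and O2 has no other neighbour. Si4 carries three methyl groups besides its bond to N6. The three methyl groups stay on Si4, and the isopropyl group stays on N6.

As drawn, from left to right, this step is a 1,3-shift of a silyl group from nitrogen to oxygen.

How many bonds are involved? Four, all among Si4, N6, C1 and O2. Take the silicon to begin with. Si4-N6 breaks and Si4-O2 forms, so the trimethylsilyl group changes its partner within the same molecule. Now look at the carbon between the two heteroatoms. N6-C1 rises to a double bond, and C1-O2 drops to a single bond. Does anything enter or leave? Nothing does: you have one molecule on each side, with the same atoms and no formal charge, so reactant and product are isomers.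

And what do you find new on the right? A silicon-oxygen bond and a carbon-nitrogen double bond, drawn with the isopropyl group and O2 trans across it. N6 now bears two neighbours, the isopropyl group and C1, while O2 bears C1 and Si4.

Gas phase, electronic energies, barriers from the reactant at its lowest located minimum; the geometries come from B3LYP-D3(BJ)/def2-SVP.

This step's barrier reads 18.2 kcal/mol at M06-2X/def2-TZVP and 17.0 kcal/mol at ωB97M-V/def2-TZVP, a move by -1.2 kcal/mol.

Among the 137 steps of its class computed alike the median move is -1.3 kcal/mol; between -1.7 kcal/mol and -0.6 kcal/mol lie eight of ten: this step lies inside that span.

Add the class's median to a barrier at M06-2X/def2-TZVP: in eight of ten or more of these steps the sum lay within 0.7 kcal/mol of the barrier at ωB97M-V/def2-TZVP; on a next step of the class allow for as much.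

For this step too the sum came within the allowance: 16.9 kcal/mol, 0.1 kcal/mol from its barrier at ωB97M-V/def2-TZVP; with nothing added the two barriers lie 1.2 kcal/mol apart; this step is one of the 137 steps counted.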